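Faced with `[H]/N=[C:7](/C)[C@@H:5](C)[CH2:1][O:6]C>>C[CH:5]=[CH2:1].[H]/N=[C:7](/C)[O:6]C`, the forecaster thought of a four-center fragmentation.

What does the drawing itself settle? The reactant `[H]/N=[C:7](/C)[C@@H:5](C)[CH2:1][O:6]C` is an open chain. C7 carries a methyl group and the imine nitrogen, C5 carries a methyl group, C1 is a methylene, and O6 carries the remaining methyl group. The chain runs from C7 through C5 and C1 to O6, so O6 stands three bonds away from C7. C7-O6 forms, while C5-C7 and C1-O6 break, and C5-C1 rises to a double bond. The reacting atoms form a ring of four atoms. Two molecules leave the step, `C=CC` and `[H]/N=C(/C)OC`.

How hard should this be? The forecaster reasoned that a ring this small would badly distort the angles at O6 and at C5. It expected poor orbital overlap along the ring, and it concluded that both faults should make the barrier high. To the forecaster, this four-center route was electronically disfavoured for a concerted thermal process.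

Where should the transition state stand? The forecaster reasoned that the step would trade one carbon-carbon single bond for a carbon-carbon pi bond and one carbon-oxygen single bond for another. The transition state should therefore be central, with O6 roughly equidistant from the carbon it leaves and the carbon it joins. The forecaster expected C1-O6 to be slightly shorter than C7-O6 at that point, because O6 should still be tethered to C1.

Is there one saddle point between the two ends? The calculation locates one with a single imaginary frequency of 776i cm-1, and along the path the bonds change in one stage.

How long are the three bonds at that point? The reactant has C5-C7 at 1.53 Å at the reactant end of the path and C1-O6 at 1.41 Å, and the path ends with C7-O6 at 1.36 Å at the product end of the path. The optimised saddle point has C7-O6 at 1.72 Å at the transition state. The forecast of 2.05 Å for C7-O6 came out 0.33 Å too long. On the other side of O6 stands C1-O6 at 1.89 Å. The forecast of 1.95 Å for C1-O6 came out 0.06 Å too long, which counts as a hit. The guess that C1-O6 would be slightly shorter than C7-O6 does not hold: C1-O6 is the longer of the two. Across the ring stands C5-C7 at 2.03 Å.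

How far has the bonding moved at the saddle point? By bond order is meant the Wiberg bond order in the IAO basis, by charge the IAO charge, at B3LYP-D3(BJ)/def2-SVP. The ring holds C7-O6 with a bond order of 0.55 at the transition state, and the bond order of C5-C7 at the transition state, 0.44, and that of C1-O6, 0.42, are about the same. Between the two carbons of the coming alkene stands C5-C1 with a bond order of 1.34 at the transition state. Counted as progress, C7-O6 has made 52% of its change in bond order, C5-C7 has made 55% of its change in bond order and C1-O6 has made 57% of its change in bond order. On average the three forming and breaking bonds stand at 55% of their change in bond order, and at the transition state, C5-C7 and C7-O6 are about equally far along. The blind forecast that the transition state would be central holds: the transition state is central.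

Which motions make up the imaginary mode? Of the stretching of the three forming and breaking bonds in the imaginary mode, C5-C7 makes up 40%. Of the stretching of the three forming and breaking bonds in the imaginary mode, C1-O6 makes up 33%. Of the stretching of the three forming and breaking bonds in the imaginary mode, C7-O6 makes up 26%.

What happens to the charges on the ring atoms? At C7 the reactant has a charge of 0.19 e on C7 at the reactant end of the path, and the saddle point has a charge of 0.32 e on C7 at the transition state. At C5 the pair reads as a charge of -0.14 e on C5 at the reactant end of the path and a charge of -0.23 e on C5 at the transition state. At O6 the two entries are a charge of -0.38 e on O6 at the reactant end of the path and a charge of -0.39 e on O6 at the transition state.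

That leaves the energy of the step. What follows is electronic energy at ωB97M-V/def2-TZVP on geometries from B3LYP-D3(BJ)/def2-SVP in the gas phase wherever nothing else is named, with each barrier counted from the minimum at the reactant end of the path. The step as a whole carries an 8.2 kcal/mol reaction energy in electronic energy between the minima at the two ends of the path at ωB97M-V/def2-TZVP//B3LYP-D3(BJ)/def2-SVP in the gas phase. The climb to the saddle point comes out as a barrier of 82.3 kcal/mol in electronic energy above the minimum at the reactant end of the path at ωB97M-V/def2-TZVP//B3LYP-D3(BJ)/def2-SVP in the gas phase. The blind forecast of 56.0 kcal/mol for the barrier in electronic energy above the minimum at the reactant end of the path at ωB97M-V/def2-TZVP//B3LYP-D3(BJ)/def2-SVP in the gas phase came out 26.3 kcal/mol too low.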